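`N/[CH:9]=[CH:4]\[NH:3][OH:1]`

The bond that has to be made here is C9-H1, which forms in this step. The bond that has to be broken is O1-H1, which breaks in the same step. The reaction as drawn is `N/[CH:9]=[CH:4]\[NH:3][OH:1]>>N[CH2:9]/[CH:4]=[NH+:3]\[O-:1]`. H1 is bonded to O1 in the reactant `N/[CH:9]=[CH:4]\[NH:3][OH:1]` and to C9 in the product `N[CH2:9]/[CH:4]=[NH+:3]\[O-:1]`. The reactant is an open chain: an amino group stands on C9, C9 is double-bonded to C4, C4 carries N3, and N3 carries the hydroxyl oxygen O1. In the product, C9 carries the amino group and the former H1, C4 is double-bonded to N3, N3 bears a formal positive charge, and O1 bears a formal negative charge. The rest of the chain has to change as well: C4-C9 drops to a single bond and N3-C4 rises to a double bond. N3-O1 is drawn as a single bond on both sides. N3 keeps its own hydrogen on both sides, as does C4, and the amino nitrogen stays bonded to C9. O1 and C9 are linked through N3 and C4. At the transition state the reacting atoms form a ring of five atoms: H1, O1, N3, C4 and C9. The drawing leaves open the height of the path and the place of its transition state.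

The level is B3LYP-D3(BJ)/def2-SVP in the gas phase and the energies are given in electronic energy, unless something else is named; a barrier is counted from the minimum at the reactant end of the path. Charges are IAO charges and bond orders are Wiberg bond orders in the IAO basis. The atom to watch along the path is H1, with its distances to C9 and O1. 5% into the stretch of the path in which the bonds change, the electronic energy at B3LYP-D3(BJ)/def2-SVP in the gas phase stands at 13.7 kcal/mol above the minimum at the reactant end of the path; C9-H1 is 2.04 Å long (bond order 0.06), O1-H1 is 1.00 Å long (0.80). Along the path the bonds change in one stage.

Where does the transition state lie? The transition state lies at 57% of the stretch of the path in which the bonds change, and judged by how far the bond changes have come, the transition state is central. How high does the path stand there? The calculation gives a 36.9 kcal/mol barrier in electronic energy above the minimum at the reactant end of the path at B3LYP-D3(BJ)/def2-SVP in the gas phase. Beside it stands a 40.5 kcal/mol barrier in electronic energy above the minimum at the reactant end of the path at ωB97M-V/def2-TZVP//B3LYP-D3(BJ)/def2-SVP in the gas phase. Which distances does H1 have at this saddle point? 57% into the stretch of the path in which the bonds change, the electronic energy at B3LYP-D3(BJ)/def2-SVP in the gas phase stands at 36.9 kcal/mol above the minimum at the reactant end of the path; C9-H1 is 1.46 Å long (bond order 0.45), O1-H1 is 1.33 Å long (0.43).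

The same two bonds, C9-H1 and O1-H1, are the ones to read on the product side of the saddle point. 97% into the stretch of the path in which the bonds change, the electronic energy at B3LYP-D3(BJ)/def2-SVP in the gas phase stands at 12.4 kcal/mol above the minimum at the reactant end of the path; C9-H1 is 1.12 Å long (bond order 0.87), O1-H1 is 1.94 Å long (0.06). The point at 97% of that stretch is not the path's end: its energy stands 14.3 kcal/mol above the minimum at the product end of the path. The step has a reaction energy in electronic energy between the minima at the two ends of the path at B3LYP-D3(BJ)/def2-SVP in the gas phase that comes to -1.9 kcal/mol.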